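A: On seeing `C1C(CCCC1)n1nnnc1[C@H](c1[nH]ccn1)[N:3](CCC[CH2:5][Br:7])[C@H](C(O)=O)C(C)C>>c1cnc([C@@H](c2nnnn2C2CCCCC2)[N+:3]2([C@H](C(O)=O)C(C)C)CCC[CH2:5]2)[nH]1.[Br-:7]`, the forecaster thought of charge: a neutral reactant should give a separated ion pair in the gas phase, and nothing there should ease the developing charges. The change drawn is a displacement of bromide by an amine of the same chain, which closes a ring.

B: What did it count in favour of the closure?

A: The forecaster reasoned that the four-carbon tether would hold C5 close to N3 at low entropic cost.

B: And against it?

A: The forecaster judged N3 a weak nucleophile, with the imidazole and tetrazole rings drawing on its lone pair. It expected the two substituted carbons on N3 to hinder the attack.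

B: Did it see any relief?

A: The forecaster reasoned that the acid hydrogen or the imidazole hydrogen on nitrogen could reach the departing bromide and ease its growing negative charge. It thought the reactant might have to give up some internal contacts for this. It concluded that these contacts should offset part of the cost of separating the charges.

B: What look did it give the transition state?

A: The forecaster pictured a late transition state. It expected C5-Br7 to be strongly stretched and N3-C5 to be fairly advanced because of the short tether.

B: Now the numbers. What stands behind them?

A: The geometries and energies were taken from the neural network potential OrbMol v2. Gas-phase free energy (1 atm, 298 K, Grimme's treatment of low modes) is meant, counted from the minimum at the start of the path.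

B: How high does the barrier lie?

A: The saddle point comes out with a barrier of 32.2 kcal/mol. The blind forecast of 26.0 kcal/mol for the barrier lies 6.2 kcal/mol under the calculated value. The barrier is that of one starting conformer.

B: And the product side?

A: The ammonium ring and bromide come with a reaction energy of 15.6 kcal/mol from start to end of the path, the products staying together as an ion pair.

B: Take C5-Br7, the bond that breaks.

A: The calculation returns a C5-Br7 separation of 1.95 Å at the reactant end and C5-Br7 at 2.57 Å at the saddle point. The forecast of 2.60 Å for C5-Br7 is 0.03 Å longer than the calculated value.

B: What about the bonding at the transition state?

A: GFN2-xTB yielded the bond orders, of Wiberg's kind. The breaking bond has a C5-Br7 bond order of 0.50 in the transition state.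

B: And N3-C5, the bond that forms?

A: The product has an N3-C5 length of 1.53 Å at the end of the path. The saddle point has an N3-C5 bond order of 0.36 in the transition structure and N3-C5 at 2.00 Å at the transition state. The guess of 2.05 Å for N3-C5 is 0.05 Å longer than the calculated value. The potential was fitted to ωB97M-V in def2-TZVPD. The uphill reaction energy belongs to the gas phase. A polar solvent stabilises the ammonium and bromide ions, and there such a ring closure runs downhill.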